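`O[C:8](O)=[O:2].CC(C)[CH2:5]C`

The ring in which the bonds change has four atoms: C8, O2, H5 and C5. C8 and O2 come from one molecule, C5 and H5 from the other, in the reaction `O[C:8](O)=[O:2].CC(C)[CH2:5]C>>CC(C)[CH:5](C)[C:8](O)(O)[OH:2]`.

On the left stands carbonic acid, where C8 carries two hydroxyl groups and is joined to O2 by a double bond. Beside it stands an alkane of five carbon atoms. C5 is its methylene carbon, with a methyl group on one side and an isopropyl group on the other, and H5 is one of the two hydrogens on C5.

Which bonds must change? C8-C5 forms, O2-H5 forms and C5-H5 breaks. C8-O2 drops to a single bond. On the right, C8 bears three hydroxyl groups, O2 and H5 being part of one of them, and C5 still has its methyl and isopropyl groups. The drawing names the bonds. It leaves open the heights and the sequence along the path.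

Now the path itself, from the reactant end. Its numbers need a convention: energies are given in electronic energy at B3LYP-D3(BJ)/def2-SVP in the gas phase, unless something else is named, and a barrier is counted from the complex of the two partners. For the bonds, bond orders are Wiberg bond orders in the IAO basis and charges are IAO charges.

What are the distances in the ring at a point on the reactant side of the transition state? Three contacts are to be read: C8 to C5, O2 to H5, and C5 to H5. 24% into the stretch of the path in which the bonds change, the electronic energy at B3LYP-D3(BJ)/def2-SVP in the gas phase stands at 51.0 kcal/mol above the complex of the two partners; C8-C5 is 2.21 Å long (bond order 0.07), O2-H5 is 1.61 Å long (0.03), C5-H5 is 1.06 Å long (0.77).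

Where does the transition state lie? The transition state lies at 49% of the stretch of the path in which the bonds change, and judged by how far the bond changes have come, the transition state is central.

How high does it stand? The climb to the saddle point comes out as a barrier of 84.3 kcal/mol in electronic energy above the complex of the two partners at B3LYP-D3(BJ)/def2-SVP in the gas phase, next to a barrier of 85.5 kcal/mol in electronic energy above the complex of the two partners at ωB97M-V/def2-TZVP//B3LYP-D3(BJ)/def2-SVP in the gas phase.

Do the bonds change together or one after the other? Take each bond in turn. For the bond that breaks, C5-H5 is half changed at 42% of the stretch of the path in which the bonds change. For the new bond to hydrogen, O2-H5 is half changed at 51% of that stretch. For the new bond to carbon, C8-C5 is half changed at 55% of that stretch.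

And at the saddle point itself, which bond has come furthest? At the transition state, C8-C5 is less advanced than C5-H5, and at the transition state, C5-H5 is further along than O2-H5.

In how many stages does the path run? The path runs in one stage.

On the product side of the saddle point, H5 is the atom to look at, with O2 on one side and C5 on the other. What do the three contacts show there? 74% into the stretch of the path in which the bonds change, the electronic energy at B3LYP-D3(BJ)/def2-SVP in the gas phase stands at 58.0 kcal/mol above the complex of the two partners; C8-C5 is 2.05 Å long (bond order 0.69), O2-H5 is 0.97 Å long (0.79), C5-H5 is 1.98 Å long (0.02).

At 74% of that stretch the path is not yet at its end: the energy there lies 45.7 kcal/mol above the minimum at the product end of the path. The calculation gives a reaction energy in electronic energy between the minima at the two ends of the path at B3LYP-D3(BJ)/def2-SVP in the gas phase that comes to 12.3 kcal/mol.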